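`C[C:6]1=[CH:5][CH2:9][CH2:8][CH:3]=[C:10]1F.[CH2:1]=[CH2:4]`

I have to make H9-C1 and H8-C4, and I have to break H9-C9 and C8-H8, in `C[C:6]1=[CH:5][CH2:9][CH2:8][CH:3]=[C:10]1F.[CH2:1]=[CH2:4]>>C[c:6]1[cH:5][cH:9][cH:8][cH:3][c:10]1F.[CH3:1][CH3:4]`. The step drawn here, read from left to right, is a transfer of two hydrogens from a dihydroarene to an alkene, drawn as one step.

I read the ring in order. It has six atoms: C6, C5, C9, C8, C3 and C10, and C10 closes back onto C6. C6 carries the methyl group. C10 carries the fluorine. C6 and C5 share one drawn double bond. C3 and C10 share the other. Between those two double bonds stand C9 and C8, two neighbouring saturated carbons. Each of them carries two hydrogens as drawn, and one of each pair moves: H9 is on C9, H8 is on C8.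

Now the other partner. It has two carbons, C1 and C4, joined by a double bond. H9 goes to C1. H8 goes to C4. C1-C4 drops to a single bond. On the ring side, C9-C8 gains double-bond character. The drawn ring product keeps the methyl group and the fluorine, and it has no saturated ring carbon left. Two molecules go in and two come out.

Three things are open for me: the place of the transition state, its height, and the order of the bonds. I fix my terms now. Energies are given in electronic energy at B3LYP-D3(BJ)/def2-SVP in the gas phase and a barrier is counted from the complex of the two partners, unless something else is named. Bond orders are Wiberg bond orders in the IAO basis.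

I follow H9 and H8, each with its old carbon and its new one. 5% of the way along the stretch of the path in which the bonds change, the electronic energy at B3LYP-D3(BJ)/def2-SVP in the gas phase lies 11.5 kcal/mol above the complex of the two partners; H9-C1 measures 1.95 Å (bond order 0.05), H8-C4 measures 1.96 Å (0.05), H9-C9 measures 1.10 Å (0.88), C8-H8 measures 1.10 Å (0.89). I note the overall shape as well. The path runs in one stage.

Where does the transition state lie? The transition state comes at 52% of the stretch of the path in which the bonds change. What do the four bonds look like at that place? 52% of the way along the stretch of the path in which the bonds change, the electronic energy at B3LYP-D3(BJ)/def2-SVP in the gas phase lies 28.0 kcal/mol above the complex of the two partners; H9-C1 measures 1.46 Å (bond order 0.38), H8-C4 measures 1.47 Å (0.38), H9-C9 measures 1.30 Å (0.55), C8-H8 measures 1.29 Å (0.56).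

How high is that climb? The calculation finds a barrier that comes to 28.0 kcal/mol above the complex of the two partners, in electronic energy at B3LYP-D3(BJ)/def2-SVP in the gas phase. Right beside it stands a barrier that comes to 37.4 kcal/mol above the complex of the two partners, in electronic energy at ωB97M-V/def2-TZVP//B3LYP-D3(BJ)/def2-SVP in the gas phase.

Do H9-C1 and H8-C4 change one after the other, or as a pair? Along the path H9-C1 and H8-C4 change together. And what about H9-C9 and C8-H8, on the ring side? Along the path H9-C9 and C8-H8 change together.

I go on along the path and check H9 and H8 once more, on C1 and C4 and on C9 and C8. 74% of the way along the stretch of the path in which the bonds change, the electronic energy at B3LYP-D3(BJ)/def2-SVP in the gas phase lies 0.5 kcal/mol above the complex of the two partners; H9-C1 measures 1.12 Å (bond order 0.82), H8-C4 measures 1.12 Å (0.82), H9-C9 measures 1.66 Å (0.13), C8-H8 measures 1.65 Å (0.13). The path goes on beyond the point at 74% of that stretch: the energy there is still 43.5 kcal/mol above the minimum at the product end of the path. The calculation gives a reaction energy that comes to -43.0 kcal/mol between the minima at the two ends of the path, in electronic energy at B3LYP-D3(BJ)/def2-SVP in the gas phase.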